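Which bonds have to be made and broken in `c1cncc([C:10]([CH:6]=[C:1]=[O:5])=[O:7])c1.C[C:9]#[CH:2]>>C[c:9]1[c:1](=[O:5])[cH:6][c:10](-c2cccnc2)[o:7][cH:2]1`, and how large is the barrier of this step?

The step drawn here, read from left to right, is a [4+2] cycloaddition of an alpha-oxoketene with an alkyne to a 4H-pyran-4-one.

Two bonds have to be made: O7-C2 and C1-C9. No atom leaves its partner; what is broken lies within multiple bonds. C6-C1 and O7-C10 each drop to a single bond, C10-C6 rises to a double bond, and C2-C9 is a triple bond in the alkyne and a double bond in the product. In the ketene, C1 stands between O5 and C6 and is double-bonded to both. C6 carries one hydrogen and joins C10, the ketone carbon, which holds O7 and a pyridine ring. In propyne, C2 is the terminal carbon with its hydrogen, and C9 bears the methyl group. O7-C2 therefore joins the ketone oxygen to the hydrogen-bearing alkyne carbon, and C1-C9 joins the central ketene carbon to the methyl-bearing one. The product ring has six members, five carbons and one oxygen. Its methyl group stands next to the ring carbonyl, and its pyridine ring stands on a carbon bonded to the ring oxygen.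

Every barrier here is an electronic energy at B3LYP-D3(BJ)/def2-SVP; every structure stays as optimised in the gas phase; a solvent model changes the energy alone; a barrier is counted from the separated molecules. For this step the calculation gives a barrier of 16.4 kcal/mol in the gas phase and of 19.5 kcal/mol in a conductor-like polarizable continuum model of acetonitrile, and the shift is +3.1 kcal/mol. In the class as counted, 277 steps, eight of ten shifts lie from +1.4 kcal/mol to +3.3 kcal/mol, around a median of +2.6 kcal/mol; this step is one of the counted; it lies within that span. As for a further step of this class, the estimate of the barrier in the conductor-like model of acetonitrile is the value in the gas phase plus 2.6 kcal/mol, in most cases within 1.2 kcal/mol, the span's greatest distance from the median; the margin is on the shift alone, not on how true the continuum model is. Taking this step as the case, 16.4 kcal/mol plus 2.6 kcal/mol is 19.0 kcal/mol, beside 19.5 kcal/mol computed in the conductor-like model of acetonitrile; the gap, 0.5 kcal/mol, lies inside the margin; had nothing been added, 3.1 kcal/mol would lie between the two.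

How often such an estimate holds was counted on some computed cases of the class; for further cases it may hold less often.

B3LYP-D3(BJ)/def2-SVP puts this step's gas-phase barrier too low: on the same geometries ωB97M-V/def2-TZVP gives 24.6 kcal/mol.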